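`C1CO[B:6]([CH2:7][CH:5]=[CH2:9])O1.c1csc([CH:4]=[O:8])c1`

I begin with the ring of reacting atoms: at the saddle point, six atoms make it up, B6, O8, C4, C9, C5 and C7. Now the structures, as drawn: `C1CO[B:6]([CH2:7][CH:5]=[CH2:9])O1.c1csc([CH:4]=[O:8])c1>>c1csc([C@H:4]([CH2:9][CH:5]=[CH2:7])[O:8][B:6]2OCCO2)c1`.

As drawn, from left to right, this step is an allylboration of an aldehyde.

I read the left side. The boron partner carries a five-membered ring with two oxygens. B6 also bears a chain of three carbons, with C7 attached to boron. C9-C5 is drawn double. The second partner has a five-membered ring with sulfur, and that ring carries the aldehyde carbon C4, drawn double to O8.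

Now the right side. C9-C4 forms. B6-O8 forms. C7-B6 breaks. Two bonds form and one breaks. C5-C7 rises to a double bond. C9-C5 drops to a single bond. O8-C4 drops to a single bond. At the saddle point, the six atoms form a chair.

I fix the geometry next. The saddle point and the minima on both sides were optimised at B3LYP-D3(BJ)/def2-SVP. Every other level here is a single point on those geometries. So I have questions. How high is the barrier at the geometry's own level? How far does it differ at each other level? Where does the product side lie at each level?

The level is B3LYP-D3(BJ)/def2-SVP in the gas phase and the energies are given in electronic energy, unless something else is named; a barrier is counted from the separated molecules.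

I take the shifts one level at a time. I start with the level that carries the same functional name. Set against B3LYP-D3(BJ)/def2-SVP, B3LYP/6-31G(d)//B3LYP-D3(BJ)/def2-SVP raises the barrier, counted from the separated molecules, by 12.3 kcal/mol, both in electronic energy in the gas phase (this shift includes the effect of dropping the dispersion correction). The next two levels change both functional and basis set. Set against B3LYP-D3(BJ)/def2-SVP, M06-2X/6-311+G(d,p)//B3LYP-D3(BJ)/def2-SVP raises the barrier, counted from the separated molecules, by 5.3 kcal/mol, both in electronic energy in the gas phase. Set against B3LYP-D3(BJ)/def2-SVP, ωB97M-V/def2-TZVP//B3LYP-D3(BJ)/def2-SVP raises the barrier, counted from the separated molecules, by 7.6 kcal/mol, both in electronic energy in the gas phase. The last level keeps the basis set of the geometry's level and changes the functional. Set against B3LYP-D3(BJ)/def2-SVP, PBE0-D3(BJ)/def2-SVP//B3LYP-D3(BJ)/def2-SVP lowers the barrier, counted from the separated molecules, by 2.7 kcal/mol, both in electronic energy in the gas phase.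

Now I write down the barriers themselves, in the same order. My starting point is a 3.2 kcal/mol barrier in electronic energy above the separated molecules at B3LYP-D3(BJ)/def2-SVP in the gas phase. The next level gives a 15.5 kcal/mol barrier in electronic energy above the separated molecules at B3LYP/6-31G(d)//B3LYP-D3(BJ)/def2-SVP in the gas phase. Then I note an 8.5 kcal/mol barrier in electronic energy above the separated molecules at M06-2X/6-311+G(d,p)//B3LYP-D3(BJ)/def2-SVP in the gas phase. After that comes a 10.8 kcal/mol barrier in electronic energy above the separated molecules at ωB97M-V/def2-TZVP//B3LYP-D3(BJ)/def2-SVP in the gas phase. The last level gives a 0.5 kcal/mol barrier in electronic energy above the separated molecules at PBE0-D3(BJ)/def2-SVP//B3LYP-D3(BJ)/def2-SVP in the gas phase, and this saddle point also stands at a 9.5 kcal/mol barrier in electronic energy above the complex of the two partners at PBE0-D3(BJ)/def2-SVP//B3LYP-D3(BJ)/def2-SVP in the gas phase. One caution: in a basis of this size each partner borrows the other's basis functions once the two are close, which lowers the complex and the transition state by a few kcal/mol against the separated molecules (basis-set superposition).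

That leaves the two ends of the step. I keep my order. I begin with a reaction energy in electronic energy between the separate, relaxed molecules of the two sides at B3LYP-D3(BJ)/def2-SVP in the gas phase that comes to -37.6 kcal/mol. Next I write a reaction energy in electronic energy between the separate, relaxed molecules of the two sides at B3LYP/6-31G(d)//B3LYP-D3(BJ)/def2-SVP in the gas phase that comes to -29.1 kcal/mol. Then I have a reaction energy in electronic energy between the separate, relaxed molecules of the two sides at M06-2X/6-311+G(d,p)//B3LYP-D3(BJ)/def2-SVP in the gas phase that comes to -39.4 kcal/mol. The fourth entry is a reaction energy in electronic energy between the separate, relaxed molecules of the two sides at ωB97M-V/def2-TZVP//B3LYP-D3(BJ)/def2-SVP in the gas phase that comes to -37.3 kcal/mol. I close my list with a reaction energy in electronic energy between the separate, relaxed molecules of the two sides at PBE0-D3(BJ)/def2-SVP//B3LYP-D3(BJ)/def2-SVP in the gas phase that comes to -40.5 kcal/mol.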